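What is the barrier of this step, and what value does it take for each starting point and level of theory?

The diazo compound `CC[C:5](C(=O)OC)=[N+:3]=[N-:1]` carries an ethyl group and a methyl ester group on its diazo carbon C5, with N3 next to that carbon and N1 at the end of the chain. The alkyne `CC(=O)[C:6]#[CH:7]` has an acetyl group on C6, and C7 is its terminal carbon with one hydrogen. The step as drawn is `CC[C:5](C(=O)OC)=[N+:3]=[N-:1].CC(=O)[C:6]#[CH:7]>>CC[C@@:5]1(C(=O)OC)[N:3]=[N:1][CH:7]=[C:6]1C(C)=O`.

The step drawn here, read from left to right, is a 1,3-dipolar cycloaddition of a diazo compound to an alkyne.

Two bonds form, C5-C6 and N1-C7, while C5-N3 drops to a single bond and C6-C7 drops from a triple to a double bond. The reacting atoms form a ring of five atoms at the transition state.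

The forecaster reasoned that the ester group should lessen the nucleophilicity of C5. A quaternary C5 should add further cost at the transition state. The forecaster thought that the acetyl group should narrow the orbital gap between the partners. From the structures one would expect a concerted climb within thermal reach, though one higher than for the parent diazo compound. The forecaster argued that two new sigma bonds should make the step strongly exothermic. It thought the new ring should bring no extra stabilisation.

For the numbers, the level is ωB97M-V/def2-TZVP//B3LYP-D3(BJ)/def2-SVP in the gas phase, the energies are given in electronic energy and a barrier is counted from the separated molecules, unless something else is named. The calculation gives a barrier of 12.9 kcal/mol at ωB97M-V/def2-TZVP//B3LYP-D3(BJ)/def2-SVP in the gas phase, in electronic energy, above the separated molecules. Concerning the height of the climb, the blind forecast of 21.0 kcal/mol for the barrier in electronic energy above the separated molecules at ωB97M-V/def2-TZVP//B3LYP-D3(BJ)/def2-SVP in the gas phase was 8.1 kcal/mol too high.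

On a second count of the same saddle point the climb comes out as a barrier of 19.4 kcal/mol at ωB97M-V/def2-TZVP//B3LYP-D3(BJ)/def2-SVP in the gas phase, in electronic energy, above the complex of the two partners. The distance between the two zeros can be read at the level of the geometries as well.

Counted from the complex of the two partners the barrier in electronic energy at B3LYP-D3(BJ)/def2-SVP in the gas phase is 9.1 kcal/mol higher than counted from the separated molecules. One caution: in a basis of this size each partner borrows the other's basis functions once the two are close, which lowers the complex and the transition state by a few kcal/mol against the separated molecules (basis-set superposition).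

Now the structures stay fixed and the energy method changes. Level after level on the same structures (the saddle point and the minima on both sides, from B3LYP-D3(BJ)/def2-SVP), the barrier in electronic energy above the separated molecules in the gas phase reads 8.0 kcal/mol at B3LYP-D3(BJ)/def2-SVP, 6.8 kcal/mol at B3LYP-D3(BJ)/6-31G(d), 11.9 kcal/mol at B3LYP-D3(BJ)/def2-TZVP, 7.3 kcal/mol at PBE0-D3(BJ)/def2-SVP and 12.9 kcal/mol at ωB97M-V/def2-TZVP. With the functional kept and the basis set changed, set against B3LYP-D3(BJ)/def2-SVP, B3LYP-D3(BJ)/6-31G(d)//B3LYP-D3(BJ)/def2-SVP lowers the barrier, counted from the separated molecules, by 1.2 kcal/mol; both barriers are in electronic energy in the gas phase. The second change of basis set is this one: set against B3LYP-D3(BJ)/def2-SVP, B3LYP-D3(BJ)/def2-TZVP//B3LYP-D3(BJ)/def2-SVP raises the barrier, counted from the separated molecules, by 3.9 kcal/mol; both barriers are in electronic energy in the gas phase. With the basis set kept and the functional changed, set against B3LYP-D3(BJ)/def2-SVP, PBE0-D3(BJ)/def2-SVP//B3LYP-D3(BJ)/def2-SVP moves the barrier, counted from the separated molecules, by 0.7 kcal/mol: the two values count as about the same; both barriers are in electronic energy in the gas phase.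

What remains is where the step leads. The path has a reaction energy of -45.0 kcal/mol at ωB97M-V/def2-TZVP//B3LYP-D3(BJ)/def2-SVP in the gas phase, in electronic energy, between the minima at the two ends of the path. It also has a reaction energy of -40.7 kcal/mol at B3LYP-D3(BJ)/def2-SVP in the gas phase, in electronic energy, between the minima at the two ends of the path. The step shows a reaction energy of -51.5 kcal/mol at ωB97M-V/def2-TZVP//B3LYP-D3(BJ)/def2-SVP in the gas phase, in electronic energy, between the separate, relaxed molecules of the two sides. The blind forecast of -44.0 kcal/mol for the reaction energy in electronic energy between the separate, relaxed molecules of the two sides at ωB97M-V/def2-TZVP//B3LYP-D3(BJ)/def2-SVP in the gas phase was 7.5 kcal/mol too high.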